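`O=C(C1CCCCC1)[C@H]1O[C@H]1[C@H](C1CCCCC1)[OH:2].Cn1cc[n+:9]([C:3](C)=O)c1.CC(C)C(=O)[O-:1]`

What are the barrier and the transition-state lengths of O2-C3 and O2-H2 for the step `O=C(C1CCCCC1)[C@H]1O[C@H]1[C@H](C1CCCCC1)[OH:2].Cn1cc[n+:9]([C:3](C)=O)c1.CC(C)C(=O)[O-:1]>>C[C:3](=O)[O:2][C@@H](C1CCCCC1)[C@@H]1O[C@@H]1C(=O)C1CCCCC1.CC(C)C(=O)[OH:1].Cn1cc[n:9]c1`?

On seeing the structures, the forecaster thought that the reactants would lie together as a tightly bound ion pair. The forecaster had the structures, the bonds that change, the method and what was asked, but no number. It pictured the isobutyrate held by electrostatic attraction to the cationic ring and by the hydroxyl group of the substrate. The forecaster reasoned that this binding would raise the barrier because the anion would have to stay engaged with the proton while O2 reached C3. It also expected the charge separation to need reorganising. The forecaster argued against this that the acetyl methylimidazolium should be an excellent electrophile and that methylimidazole should be a good leaving group. It reasoned that the isobutyrate should be a strong base in the gas phase. It thought that the epoxide oxygen would slightly lower the nucleophilicity of O2 and would make H2 more acidic. The forecaster inferred its figure for the barrier from this balance.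

The forecaster pictured O2-C3 in the transition structure as well formed but long. The forecaster argued that attack would be possible only once the hydroxyl group was substantially deprotonated, because a neutral oxygen bound to the carbonyl carbon would be poorly stabilised. It concluded that proton transfer to the carboxylate should be well advanced, with H2 roughly shared but leaning towards O1. That picture should leave O2-H2 clearly stretched.

As the drawing has it, O2-C3 and H2-O1 form while C3-N9 and O2-H2 break. The drawing shows an acyl transfer from an acyl imidazolium ion to an alcohol, with a carboxylate taking the proton. A neural network potential named OrbMol v2 provided energies and geometries. The potential mimics ωB97M-V with def2-TZVPD. A small network trained on similar steps at the potential's target DFT level corrected the electronic energies. Barriers count from the path's first minimum, in gas-phase electronic energy; at the start of the path the molecules form one complex.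

The step comes with an energy change of -8.5 kcal/mol between the minima at either end, where the products remain together as one complex. The calculation yields a barrier that comes to 12.4 kcal/mol, and the blind forecast of 12.0 kcal/mol for the barrier turned out 0.4 kcal/mol too low. Only one starting conformer and arrangement of the partners was followed.

Turning to the new ester bond, the computed structure shows O2-C3 measuring 1.92 Å in the transition state, and the forecast of 1.75 Å for O2-C3 ended up 0.17 Å too short. The ester carries O2-C3 at 1.37 Å at the path's end. For the bond to the ring nitrogen, the computed values are C3-N9 at 1.44 Å at the reactant end of the path and C3-N9 at 1.52 Å at the saddle.

The bond orders are Wiberg values, computed with GFN2-xTB. How far the bonds have changed appears in O2-C3 with a bond order of 0.37 at the transition state, C3-N9 with a bond order of 0.82 and H2-O1 with a bond order of 0.59. The fourth value is O2-H2 with a bond order of 0.23.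

The proton's bond to O1 appears with H2-O1 of length 1.09 Å at the saddle point and H2-O1 at 0.98 Å at the path's product end. For the hydroxyl group of the substrate the calculation gives O2-H2 measuring 1.00 Å in the path's first minimum. Next comes O2-H2 at 1.36 Å at the transition state, and the forecast of 1.20 Å for O2-H2 turned out 0.16 Å too short. Electronic energies hold no zero-point energy, while a hydrogen moves in this step. The path ends with the imidazole off the carbon, and a shallow adduct in between cannot be ruled out at the reference level.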